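I start with what is drawn. Each reactant is a four-membered ring with one oxygen and one carbon-carbon double bond: `CC(C)(C)[C@:9]1(C)[CH:5]=[CH:2][O:1]1` and `C[C@@:9]1(Oc2ccccc2)[CH:5]=[CH:2][O:1]1`. The ring atoms are O1, C2, C5 and C9. C9 carries a methyl group in both members. The second group on C9 is what differs: tert-butyl in one member, phenoxy in the other. That puts the change directly on a reacting atom. O1-C9 breaks. O1-C2 rises to a double bond. C5-C9 rises to a double bond. C2-C5 drops to a single bond. I am settled on that bond list.

Now I ask how far the change on C9 reaches into the barrier. I take up a blind forecast made from the structures alone. The forecaster pictured O1 drawing electron density toward itself in the transition state. It reasoned that C9 would take on partial positive character. The forecaster argued that a lone pair on the phenoxy oxygen would stabilize that center. The forecaster expected only weak donation from the tert-butyl group. The forecaster judged that the phenoxy member would open with the lower barrier, and it guessed how wide the gap would be.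

What follows is electronic energy at ωB97M-V/def2-TZVP on geometries from B3LYP-D3(BJ)/def2-SVP in the gas phase wherever nothing else is named, with each barrier counted from the reactant at its lowest located minimum. Concerning direction, the blind forecast that the phenoxy member would have the lower barrier holds: the barrier in electronic energy above the reactant at its lowest located minimum at ωB97M-V/def2-TZVP//B3LYP-D3(BJ)/def2-SVP in the gas phase for the phenoxy member, 14.7 kcal/mol, is lower than that for the tert-butyl member, 27.5 kcal/mol. For the size of the gap, the blind forecast of 5.0 kcal/mol for the gap by which the phenoxy member would lie below the other, both barriers taken in electronic energy above the reactant at its lowest located minimum at ωB97M-V/def2-TZVP//B3LYP-D3(BJ)/def2-SVP in the gas phase, came out 7.8 kcal/mol too small. In the calculation, the barrier in electronic energy above the reactant at its lowest located minimum at ωB97M-V/def2-TZVP//B3LYP-D3(BJ)/def2-SVP in the gas phase of the phenoxy member lies 12.8 kcal/mol below that of the tert-butyl member.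

Now the two transition states. Bond orders are Wiberg bond orders in the IAO basis, at B3LYP-D3(BJ)/def2-SVP. The varied group sits on C9. The bond to ask about now is O1-C9. I want its share of change at each saddle point. The share of its change in bond order that O1-C9 has made at the transition state of the tert-butyl member, 59%, and that at the transition state of the phenoxy member, 60%, are about the same. Next I want its distance in each member. The tert-butyl member shows an O1-C9 distance of 2.10 Å at the transition state of the tert-butyl member. The phenoxy member shows an O1-C9 distance of 2.07 Å at the transition state of the phenoxy member.

Then I place each saddle point on its path. The transition state of the tert-butyl member is central, while the transition state of the phenoxy member is late.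

Where does each step end? The ring is gone in both products: `C/C(=C\C=O)C(C)(C)C` and `C/C(=C\C=O)Oc1ccccc1`. The reaction energy in electronic energy between the separate, relaxed molecules of the two sides at ωB97M-V/def2-TZVP//B3LYP-D3(BJ)/def2-SVP in the gas phase for the phenoxy member, -23.7 kcal/mol, is lower than that for the tert-butyl member, -21.0 kcal/mol.

I finish with a second pair of barriers. The barrier in electronic energy above the reactant at its lowest located minimum at B3LYP-D3(BJ)/def2-SVP in the gas phase for the tert-butyl member, 23.9 kcal/mol, is higher than that for the phenoxy member, 11.1 kcal/mol.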